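`[Cl:8][C:6][Cl:3].O=[N+]([O-])c1cccc([C:5]#[C:2]c2ccccc2)c1`

Which of the bonds C6-C5, C6-C2 and C5-C2 have to be made, and which have to be broken, in `[Cl:8][C:6][Cl:3].O=[N+]([O-])c1cccc([C:5]#[C:2]c2ccccc2)c1>>O=[N+]([O-])c1cccc([C:5]2=[C:2](c3ccccc3)[C@@:6]2([Cl:8])[Cl:3])c1`? As drawn, from left to right, this step is an addition of a singlet carbene to an alkyne (a cyclopropene forms). Two bonds have to be made: C6-C5 and C6-C2. None has to be broken outright. C5-C2 starts as the triple bond of the alkyne and drops to a double bond. The carbene partner is dichlorocarbene: C6 is a neutral carbon with two bonds, one to Cl3 and one to Cl8, and it bears no hydrogen. The other partner is a diarylalkyne, and neither of its alkyne carbons bears a hydrogen. C5 carries a phenyl ring with a nitro group, and that group stands meta to the ring carbon bonded to C5. C2 carries an unsubstituted phenyl ring. The alkyne is thus unsymmetrical as drawn, with a different aryl ring at each end. The nitro group is drawn with a positive nitrogen and a negative oxygen, and the molecule is neutral overall. Neither aryl ring nor the nitro group takes part in the drawn change. New in the product is a three-membered carbon ring of C5, C2 and C6, with its double bond between C5 and C2. C6 is now a ring carbon with four single bonds, two of them to the chlorine atoms Cl3 and Cl8, and C5 and C2 each keep their aryl ring. Both barriers are electronic energies in the gas phase, counted from the complex of the two partners, on geometries from B3LYP-D3(BJ)/def2-SVP. The barriers here count from the complex to which the two molecules first bind: at B3LYP-D3(BJ)/def2-SVP it lies 7.5 kcal/mol below them, and from them the barrier would read -6.3 kcal/mol, a negative number. Keep basis-set superposition in mind: with a double-zeta basis, partners that sit close use each other's basis functions, so the complex and the saddle point both come out a few kcal/mol too low relative to the separated molecules. The barrier of this step: 1.2 kcal/mol at B3LYP-D3(BJ)/def2-SVP; 1.2 kcal/mol at B3LYP-D3(BJ)/def2-TZVP; the move, 0.0 kcal/mol. In its class, 111 steps computed alike, the same change comes to +0.6 kcal/mol in the median and to between 0.0 kcal/mol and +1.1 kcal/mol in eight of ten: this step lies at the lower edge of that span. A next step of this class computed alike: its barrier at B3LYP-D3(BJ)/def2-SVP plus the class's median, give or take 0.6 kcal/mol, is what to expect at B3LYP-D3(BJ)/def2-TZVP: it held in eight of ten or more of these steps. On this step itself 1.2 kcal/mol with the median added gives 1.8 kcal/mol, 0.6 kcal/mol from the 1.2 kcal/mol at B3LYP-D3(BJ)/def2-TZVP: within that allowance; with nothing added the two barriers lie 0.0 kcal/mol apart; this step is one of the 111 steps counted.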